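`CC(=O)[N-:3]/[N+:5](C)=[N:4]/C(F)F.FC(F)[C:7]#[CH:8]>>CC(=O)[N:3]1[N:5](C)[N:4](C(F)F)[CH:8]=[C:7]1C(F)F`

`CC(=O)[N-:3]/[N+:5](C)=[N:4]/C(F)F.Cl[C:7]#[CH:8]>>CC(=O)[N:3]1[N:5](C)[N:4](C(F)F)[CH:8]=[C:7]1Cl`

Taken from left to right as drawn, the one reaction is a 1,3-dipolar cycloaddition of an azimine to an alkyne and so is the other.

Same in both: the azimine on the left-hand side, `CC(=O)[N-:3]/[N+:5](C)=[N:4]/C(F)F`, an open chain of three nitrogens. N3 carries the acetyl group and the negative formal charge, N5 carries the methyl group and the positive formal charge, and N4 carries a difluoromethyl group and is double-bonded to N5. Beside it on the left stands a terminal alkyne, with C7 triple-bonded to C8 and the hydrogen on C8. The right-hand side of each reaction is one molecule: a five-membered ring of N3, N5, N4, C8 and C7, with no formal charges left. Two bonds are new on the right, the same two in both reactions: N4-C8 forms and N3-C7 forms. No bond is gone outright. N4-N5 drops to a single bond, and C8-C7 drops from a triple to a double bond.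

The difluoromethyl member is the reaction drawn at the top, the chloro member the one beneath it. The one change is the group on C7: a difluoromethyl group in the difluoromethyl member, separate from the one on N4, and a chlorine atom in the chloro member. On the left-hand side this group sits on the alkyne carbon C7. On the right-hand side it sits on the ring carbon C7, now bonded to N3. On each side, then, it stands directly on an atom whose bonds change.

The reaction energies compared are electronic ones, for the gas phase; reactants and products keep the structures optimised at B3LYP-D3(BJ)/def2-SVP, at whichever level their energy is computed; lower means more negative or less positive, and a lower member is named only where the two differ by more than 1.0 kcal/mol; for both members the reaction energy is taken between the separate, relaxed molecules of the two sides, right-hand side less left-hand side.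

The reaction energies at B3LYP-D3(BJ)/def2-SVP are -72.1 kcal/mol (the difluoromethyl member) and -71.4 kcal/mol (the chloro member); neither is named as the lower, since 0.7 kcal/mol is too close to call.

The difluoromethyl member's reaction energy at ωB97M-V/def2-TZVP amounts to -70.3 kcal/mol, the chloro member's to -71.5 kcal/mol; the difference comes to 1.2 kcal/mol, and the lower value belongs to the chloro member.

The difference, the chloro member's reaction energy less the difluoromethyl member's, is what a formal exchange would cost or give: the chloro member's reaction forwards together with the difluoromethyl member's backwards.

As the level changes, the difluoromethyl member's reaction energy shifts by +1.8 kcal/mol, the chloro member's by -0.1 kcal/mol; with its sign, the difference is +0.7 kcal/mol before and -1.2 kcal/mol after the change, 1.9 kcal/mol apart.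

Within the class (570 counted pairs from 377 reactions), by size, reaction energies shift by 1.6 kcal/mol in the median and differences change by 1.1 kcal/mol; eight in ten differences change by no more than 2.0 kcal/mol; a lower member is named at B3LYP-D3(BJ)/def2-SVP in 447 pairs; at ωB97M-V/def2-TZVP that member stays lower in 417, gives way in 1, and the call is too close in 29; this pair was itself counted.

Given a further pair from this class, no correction is applied: the difference at B3LYP-D3(BJ)/def2-SVP is taken over at ωB97M-V/def2-TZVP, and eight times out of ten that misses by 2.0 kcal/mol or less; of the 447 ranked pairs the ranking survives in 417; the 1.1 kcal/mol of a difference compares with 1.6 kcal/mol for a reaction energy on its own: larger, though not double; the accuracy of either level is not what these counts test.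

Carried over unchanged, this pair's difference would be off by 1.9 kcal/mol, within the 2.0 kcal/mol allowed; no ranking can be given at B3LYP-D3(BJ)/def2-SVP; at ωB97M-V/def2-TZVP the chloro member is the lower.

How often such an estimate holds was counted on some computed cases of the class; for further cases it may hold less often.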